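Here is the step, from start to end: `C[C:1](c1cc(-n2cnc3c(Cl)ncnc32)ccc1F)=[O:2].[IrH+:7]<-1<-2<-3<-4<-5(<-[cH]6[cH-]5[cH]2[cH]4[cH]36)[N:5](CC[NH2:3]1)S(=O)(=O)C>>C[C@H:1](c1cc(-n2cnc3c(Cl)ncnc32)ccc1F)[OH:2].[Ir+:7]<-1<-2<-3<-45([NH:3]CC[N:5]5S(=O)(=O)C)<-[cH]5[cH]1[cH]2[cH]3[cH-]54`

The source of both energies and geometries is a neural network potential named OrbMol v2.

Begin at the chlorine on the purine, at the far end of the first molecule. A ring nitrogen of that purine joins a benzene ring, which also carries a fluorine. On the ring carbon beside the fluorine sits C1, a ketone carbon with a methyl group and a doubly bonded O2.

Now cross to the second molecule and begin at its sulfonyl methyl group. Go through the sulfur to N5, then along the carbon chain to N3, which holds H3 and a second hydrogen. Both nitrogens sit on Ir7, and the metal also holds H7. In the starting complex Ir7 carries cyclopentadienyl and a mesylated ethylenediamine. Arrows in the drawing mark ligand atoms that lend electrons to the metal, and neighbouring carbons with arrows are held side-on as one unit.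

Which atoms take part? The change drawn is a transfer of two hydrogens, one from iridium and one from nitrogen, to a carbonyl group. As the drawing has it, C1-H7 and O2-H3 form while Ir7-H7 and N3-H3 break. At the end of the drawing, C1 is an alcohol carbon with O2, the former H7, the methyl group and the benzene ring, and the former H3 sits on O2.

Does the drawing carry a net charge? The whole is neutral, as the charges drawn on the metal and on its ring cancel. Do the partners stay together or part? The two molecules lie together as one complex at the start and at the end. How do they sit against each other? In the arrangement computed, the aromatic ring on C1 faces the ring ligand of Ir7.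

Follow the metal hydride and the nitrogen proton first. Ir7-H7 is 1.60 Å in the starting form and 2.04 Å at the top of the barrier. In the starting form N3-H3 is 1.02 Å, at the top of the barrier 1.13 Å. How far along are they at the saddle point? At the saddle point the hydride lies nearer to carbon than to the metal but still bridges both, and the proton is on the move. C1-H7 is 1.22 Å at the top of the barrier and 1.10 Å in the final form, and in the final form O2-H3 measures 0.98 Å. No length is given for O2-H3 at the saddle, where the method is less sure. What angle does H7 make between the metal and carbon? At the top of the barrier the angle Ir7-H7-C1 comes to 143°.

What happens to the carbonyl link as H7 arrives? O2-C1 is 1.21 Å in the starting form, 1.32 Å at the top of the barrier and 1.41 Å in the final form. And what of the metal's hold on its nitrogens? Ir7-N3 goes from 2.13 Å through 2.09 Å at the top of the barrier to 1.93 Å, and Ir7-N5 is 2.08 Å in the starting form, 2.03 Å at the top of the barrier and 2.01 Å in the final form.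

Now the energies. OrbMol v2 aims to copy ωB97M-V/def2-TZVPD; a small network trained at that level on similar steps corrected its electronic energies. Zero-point energy is missing from the electronic energies, and a hydrogen moves in this step. The measure is gas-phase electronic energy, from the starting minimum. Getting over the top takes a 25.3 kcal/mol barrier. A single arrangement and conformer of the partners was followed, and a lower one may exist. The step ends 6.0 kcal/mol above its start, and from there lies a return barrier of 19.3 kcal/mol. The other steps of the cycle were not calculated.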